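`[H]/N=[CH:4]/[O:6]C.[H]/N=[CH:5]/N`

Look at the ring of four reacting atoms at the saddle point of this step: C4, O6, H5 and C5. Which bonds change among them? Here is the reaction as drawn: `[H]/N=[CH:4]/[O:6]C.[H]/N=[CH:5]/N>>C[OH:6].[H]/N=[CH:4]/[C:5](N)=N\[H]`. This step is classed by the bonds that change in it: a carbon-carbon bond forms, a hydrogen-oxygen bond forms, a carbon-hydrogen bond breaks and a carbon-oxygen bond breaks; the other members are steps that start from two molecules, taken from a public data set and computed anew, that share this pattern. The sorting looks at the changing bonds and at which of them share an atom, at nothing beyond in the molecules; the members hold up to 10 non-hydrogen atoms.

What are the two molecules you start from? On the left stands methyl formimidate. Its carbon C4 carries one hydrogen, a double bond to an imine nitrogen, and the oxygen O6, and O6 bears the methyl group. Beside it stands formamidine. Its carbon C5 carries the hydrogen H5, a double bond to an imine nitrogen, and an amino group. Each imine nitrogen in the drawing bears one hydrogen, and no atom carries a formal charge.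

Which bonds are lost? At C5, C5-H5 breaks. At C4, C4-O6 breaks. And which bonds are new? H5 ends up on oxygen, where O6-H5 forms, and the two carbons join, where C4-C5 forms.

What do you have at the end? One product is methanol, with O6 bearing the former H5 and the methyl group. The other is a chain of two carbons joined by the new bond C4-C5. There C5 bears C4 in the place that H5 held, and C4 bears C5 in the place that O6 held.

The two barriers told here count from the separated molecules; in this class two molecules meet at the saddle point; all at B3LYP-D3(BJ)/def2-SVP, geometries and harmonic frequencies too, as ideal gases at 298.15 K and 1 atm each. A free energy of activation holds more than the electronic barrier: the changes in zero-point energy and thermal enthalpy, and the entropy change times minus the temperature. This step has an electronic barrier of 77.8 kcal/mol; in free energy it stands at 86.4 kcal/mol: a correction of +8.6 kcal/mol. The entropy term alone comes to +11.7 kcal/mol: at the saddle point two molecules move as one unit, and free motion has turned into vibration. 71 of this class's steps give a median correction of +8.2 kcal/mol; their middle four fifths span +6.4 kcal/mol to +9.4 kcal/mol; the step told here lies inside that range. To estimate a further step of this class, add 8.2 kcal/mol to its electronic barrier and expect to be within 1.8 kcal/mol, as for at least four in five counted steps. Checked on this step itself: 86.0 kcal/mol from the rule, 86.4 kcal/mol from the calculation, a distance of 0.4 kcal/mol, inside the margin.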